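Take the reaction as drawn, `COC[C:3]1=[CH:4][CH2:2][N:8]=[N:1][C@H:5]1c1ccccc1>>COC/[C:3]([CH:4]=[CH2:2])=[CH:5]\c1ccccc1.[N:8]#[N:1]`, and start with what sits on the reacting atoms. What does C5 carry? A phenyl ring and one hydrogen; it is a stereocentre as drawn, joined to N1 on one side and to C3 on the other. And C2, the other carbon attached to nitrogen? It is a plain methylene, with two hydrogens, joined to N8 and C4. Next to C5 stands C3, which bears the methoxymethyl group, attached through its methylene carbon, so the ether oxygen is one atom away from the ring. C4 carries one hydrogen. The ring of the reactant has six atoms, four carbons and two nitrogens. One double bond in it joins C3 and C4, and the other joins N1 and N8.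

As drawn, from left to right, this step is a retro-Diels-Alder loss of dinitrogen from a 3,6-dihydropyridazine to a diene.

What has to happen, reading from left to right? Two bonds break, C2-N8 and C5-N1, and these are the only links between the two nitrogens and the carbons of the ring. No bond forms between atoms that were apart in the reactant. The pair N1 and N8 leaves as dinitrogen, `[N:8]#[N:1]`, and N1-N8, drawn double in the ring, is drawn triple there. What becomes of the four ring carbons? They stay joined in one open chain, running C2, C4, C3, C5, and the bonds within that chain change their order. C2-C4 rises to a double bond. C3-C5 rises to a double bond. C4-C3 drops to a single bond. Do the groups move? No: the phenyl ring stays on C5, and the methoxymethyl group stays on C3. C5 keeps its one hydrogen and is a stereocentre no longer, since it now belongs to a double bond. C2 has become the methylene end of the chain, and C3, with its methoxymethyl group, is an inner carbon. That open chain is the diene `C=C/C(=C/c1ccccc1)COC`.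

Counted from the minimum at the reactant end of the path, the energies are electronic, at B3LYP-D3(BJ)/def2-SVP in the gas phase; how far a bond has come is measured by the share made of its change in Wiberg bond order from end to end of the path. The barrier comes to 6.9 kcal/mol, the reaction energy to -35.2 kcal/mol. The saddle point in numbers: C2-N8 1.72 Å (bond order 0.68) and C5-N1 1.89 Å (bond order 0.55). On the mean the two breaking bonds have come 35% of their way at the saddle point; the 274 steps of its class computed alike show a median of 38%, eight of ten between 35% and 41%: this step lies at the lower edge of that span, within a point of its end. Up to a reaction energy of -31.5 kcal/mol, their median, these steps make up the more downhill half, with saddle points at a median of 38%; the other half at 39%: within a point of each other: in this class the two halves do not part; this step is of the more downhill half. Its class beside two others computed alike, in the order of their median reaction energies; each gives that median and the median of how far the bonds have come at the saddle points: this step's class, 274 steps: -31.5 kcal/mol, 38%; a propargyl Claisen-type [3,3]-sigmatropic rearrangement to an allene, 120 steps: -24.9 kcal/mol, 38%; a Diels-Alder reaction of an azine with an alkene, 210 steps: -7.0 kcal/mol, 42%. Within 3 points of the median of this step's class: there lie eight of ten or more of its steps, and so much a next step of the class has to allow for. At the more reliable ωB97M-V/def2-TZVP the median reaction energy for the Diels-Alder reaction of an azine with an alkene would be about -13 kcal/mol in place of -7.0 kcal/mol.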